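Trust nothing yet but the drawing: `C/[N:6]=[N+:2](\C)[N-:9]C(=O)C(F)(F)F.C[C:1]#[C:3]C(F)(F)F>>C[N:6]1[N:2](C)[N:9](C(=O)C(F)(F)F)[C:3](C(F)(F)F)=[C:1]1C`

Start with what sits on the reacting atoms. On the left stands a chain of three nitrogens. N6 carries a methyl group and a double bond to N2. N2 carries a second methyl group and the formal plus charge. N9 carries the formal minus charge and a trifluoroacetyl group. On the right stands a triple bond between two unlike carbons: C1 carries a methyl group and C3 a trifluoromethyl group.

As drawn, from left to right, this step is a 1,3-dipolar cycloaddition of an azimine to an alkyne.

What can the drawing vouch for? N6-C1 is a new bond and N9-C3 is a new bond. N6 therefore ends up on the carbon with the methyl group. N9 ends up on the carbon with the trifluoromethyl group, and so the trifluoroacetyl group stands next to the trifluoromethyl group in the product. That product holds a ring of five atoms. N6-N2 drops to a single bond, and C1-C3, triple on the left, is double on the right. The formal charges on N2 and N9 are gone.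

The drawing vouches for the two ends of the reaction and for nothing between them. For that stretch we need the calculation, and we need to know what its numbers count. Barriers are counted from the complex of the two partners; unless something else is named they are given in electronic energy, in the gas phase, at B3LYP-D3(BJ)/def2-SVP. Bond orders are Wiberg bond orders in the IAO basis and charges are IAO charges.

Now to the atoms themselves. How far apart do N6 and C1 stand, and N9 and C3? 3% into the stretch of the path in which the bonds change, the electronic energy at B3LYP-D3(BJ)/def2-SVP in the gas phase stands at 12.0 kcal/mol above the complex of the two partners; N6-C1 is 2.67 Å long (bond order 0.06), N9-C3 is 2.55 Å long (0.06).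

Where does the transition state lie on this path? The transition state comes at 46% of the stretch of the path in which the bonds change. Judged by how far the bond changes have come, the transition state is early.

How high is it? The calculation gives a barrier in electronic energy above the complex of the two partners at B3LYP-D3(BJ)/def2-SVP in the gas phase that comes to 19.0 kcal/mol. Beside it stands a barrier in electronic energy above the complex of the two partners at ωB97M-V/def2-TZVP//B3LYP-D3(BJ)/def2-SVP in the gas phase that comes to 21.3 kcal/mol.

A sceptic turns back to the two new bonds at this point. Do N6-C1 and N9-C3 change together or one after the other? Along the path the bonds change in one stage. N6-C1 is half changed at 62% of the stretch of the path in which the bonds change, and N9-C3 is half changed at 60% of that stretch.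

What do N6-C1 and N9-C3 look like once past those marks? 74% into the stretch of the path in which the bonds change, the electronic energy at B3LYP-D3(BJ)/def2-SVP in the gas phase stands at 6.9 kcal/mol above the complex of the two partners; N6-C1 is 1.84 Å long (bond order 0.73), N9-C3 is 1.79 Å long (0.69).

Careful: the point at 74% of that stretch is not the path's end: its energy stands 58.5 kcal/mol above the minimum at the product end of the path. The calculation puts the whole step at a -51.6 kcal/mol reaction energy in electronic energy between the minima at the two ends of the path at B3LYP-D3(BJ)/def2-SVP in the gas phase.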